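`c1(F)cc(C2=NO[C@H](C2)CNC(=O)C)cc(F)c1N1C[CH2:2][N:6]([C:1]([CH2:3]O)=[O:5])[CH2:4]C1`

On both sides of this step every atom keeps its partners: the piperazine ring, the difluorophenyl ring, the isoxazoline ring and its acetamidomethyl arm stay as they are, and the carbonyl carbon C1 stays bonded to O5, to the hydroxymethyl carbon C3 and to the ring nitrogen N6. The molecule is `c1(F)cc(C2=NO[C@H](C2)CNC(=O)C)cc(F)c1N1C[CH2:2][N:6]([C:1]([CH2:3]O)=[O:5])[CH2:4]C1`. The moving part is C1-N6, the bond from the carbonyl carbon to the ring nitrogen, and N6 also carries the ring methylenes C2 and C4. The step is a turn about the carbon-nitrogen bond in a tertiary amide. The start and the end are drawn alike, and the question concerns the energy of the turn and the shape of its saddle point. The source of the energies and coordinates is OrbMol v2, a neural network potential.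

A blind forecast came first; it saw the drawing, the kind of step and a note on the starting form, and no number. The forecaster took C2 and C4 as almost equivalent, reasoned that the two rotamers differed only through remote asymmetry, and judged start and end almost equal in energy, with a simple twist between them paid for mainly by lost conjugation between the nitrogen lone pair and the carbonyl. In the gas phase nothing stabilised the polar planar form, which argued for a lower barrier than in a polar medium, and the forecaster began from what dialkyl amides in such rings ordinarily cost. The hydroxymethyl group on C1 seemed mildly electron-withdrawing, which favoured conjugation and pushed the barrier up a little. Against that, its hydroxyl, weakly hydrogen-bonded to O5 in the planar form, could turn toward the pyramidal N6 at the saddle and recover some stabilisation, and twisting also relieved the clash between C3 and a ring methylene. The fluorinated aryl group and the far side chain were dismissed as too remote to matter. At the saddle point the forecaster pictured N6 pyramidalised and the partial double bond lost, with the axis stretched.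

OrbMol v2 imitates ωB97M-V/def2-TZVPD. The calculation followed the turn from the start through the saddle point to the end. What does the turn cost? Energies are gas-phase electronic energy, counted from the starting form. The answer is a 17.9 kcal/mol barrier. The barrier belongs to one starting conformer. For the barrier the forecast came to 16.5 kcal/mol, 1.4 kcal/mol too low. The end minus the start is 0.1 kcal/mol, too little to call one the lower.

Now follow the atoms. The side of O5 is held by C2 at the start and by C4 at the end. The torsion O5-C1-N6-C4 reads 63° at the transition state, against about 180° at the start and about -5° at the end. At the start the dihedral angle O5-C1-N6-C2 is about -5°, at the transition state -63°, at the end about -175°.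

Next comes the axis itself. At the start C1-N6 is 1.35 Å, at the transition state 1.43 Å, at the end 1.35 Å. The guess for the axis at the transition state, 1.45 Å, was 0.02 Å too long. The sum of the three bond angles at N6 reads about 335° at the saddle, against 360° at the start and 359° at the end. At the transition state both groups on N6 lean toward O5, one on each face of the carbonyl plane. The other bonds at C1 take part as well. C1-O5 goes from 1.22 Å at the start to 1.21 Å in the transition structure and to 1.22 Å at the end. C1-C3 comes to 1.50 Å in the transition state, against 1.52 Å at the start and 1.52 Å at the end. One further route remains to be named. Just one of the two ways over the top was calculated.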